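In `CS[C:2]([O:1][CH2:3][CH:4]=[CH2:5])=[CH2:9]` one group stands apart from the hydrogens: a methylthio group on C2, bonded through its sulfur, with the methyl carbon two bonds away from C2. C2 also holds O1 and carries a double bond to C9, a methylene end with two hydrogens and no other group. O1 links C2 to C3, a methylene carbon, and C3 is bonded to C4, which bears one hydrogen. C4 is double-bonded to C5, a second methylene end. The oxygen of `[CH2:5]=[CH:4][CH2:3][O:1][C:2](=[CH2:9])SC` is therefore an ether oxygen between two different carbons: C2, a vinyl carbon that also holds sulfur, and C3, an allylic carbon. Read along the skeleton, C9, C2, O1, C3, C4 and C5 make up an open chain of six atoms with a double bond at each end, and the sulfur lies outside this chain, on C2.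

In the step `CS[C:2]([O:1][CH2:3][CH:4]=[CH2:5])=[CH2:9]>>CS[C:2](=[O:1])[CH2:9][CH2:5][CH:4]=[CH2:3]`, C9-C5 forms between the two methylene ends of that chain and O1-C3 breaks. In the same step, C2-O1 rises to a double bond, C3-C4 rises to a double bond, C9-C2 drops to a single bond and C4-C5 drops to a single bond. At the transition state the reacting atoms form a ring of six atoms, in the shape of a boat.

The product `CS[C:2](=[O:1])[CH2:9][CH2:5][CH:4]=[CH2:3]` is an open-chain isomer of the reactant, a thioester. The methylthio group stays on C2, which is now a carbonyl carbon with O1 as its oxygen. C9 is a methylene group between C2 and C5, and C5 a methylene group between C9 and C4. C4 and C3 make up a terminal vinyl group, with C3 as its methylene end. The five carbons C2, C9, C5, C4 and C3 lie in one unbranched chain.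

45 reactions that we have computed ourselves make up a card of this reaction's class: each, as drawn, a Claisen-type [3,3]-sigmatropic rearrangement of an allyl vinyl or allyl aryl ether, sulfide or amine, each with a path that joins its two ends; all of them are computed here along the path that passes through a boat-shaped saddle point, and start from an allyl vinyl ether with at most one group, at position 2. At ωB97M-V/def2-TZVP//B3LYP-D3(BJ)/def2-SVP in the gas phase, all energies are electronic; a barrier counts from the minimum at the reactant end of the path. On the card the middle eight tenths of the barriers run from 26.7 kcal/mol to 35.8 kcal/mol, around a median of 33.2 kcal/mol. As an estimate for a member left out, the median of the others has a mean absolute error of 2.0 kcal/mol; for 62% of the members it lies within two kcal/mol. This reaction's own estimate, made without it, is 33.2 kcal/mol. Computed for this reaction itself, the barrier is 27.6 kcal/mol. Against the card's middle eight tenths this barrier lies inside the span. The estimate missed by 5.6 kcal/mol, too high; that is larger than the card's mean error of 2.0 kcal/mol. At the saddle point, C9-C5: between 2.39 Å and 2.53 Å in eight of ten of the card's reactions, 2.40 Å by the card's estimate, 2.52 Å in the calculation; O1-C3: between 1.92 Å and 1.97 Å in eight of ten of the card's reactions, 1.94 Å by the card's estimate, 1.91 Å in the calculation. By how far its bonds have changed, this is an early transition state.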